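The forecaster reasoned that cutting a single ring bond with nothing new formed in exchange should be costly. Let us put the ring on the board and follow that thought. The reactant is `N[C:5]1=[N:1][N:7]=[C:2](O)[CH2:9]1`, a five-membered ring in which C5 bears the amino group, C2 bears the hydroxyl group, and the methylene carbon C9 sits between them. The product is `[NH2+]=[C-:5]/[N:1]=[N:7]/[C:2](O)=[CH2:9]`, an open chain. As drawn, C9-C5 breaks, and that is the only bond that is cut. C9-C2 rises to a double bond, so C9 ends as a terminal methylene next to the hydroxyl-bearing carbon. C2-N7 drops to a single bond. N7-N1 rises to a double bond. C5-N1 drops to a single bond, and the bond from C5 to the amino nitrogen rises to a double bond. C5 is left with a formal negative charge, next to a nitrogen drawn with a formal positive charge.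

The forecaster thought that the electron pair of the cut bond would stay on C5. It reasoned that the amino group and N1 could offset only part of the price of leaving such a carbon behind. The product was therefore expected to lie high above the ring. From that the forecaster inferred that the transition state should look like the open chain. It reasoned that the carbon-carbon bond would have to stretch a good way before the new conjugated chain could start to pay anything back. For the barrier the forecaster pictured the cost of splitting a carbon-carbon bond, and it held that the emerging conjugation and the push from the amino group should take something off that cost.

Now we turn to the geometry. The calculation gives C9-C5 at 1.51 Å at the reactant end of the path, and at the saddle point it gives C9-C5 at 2.48 Å at the transition state. How far along are the other bonds at that point? A word on terms: by bond order is meant the Wiberg bond order in the IAO basis, by charge the IAO charge, at B3LYP-D3(BJ)/def2-SVP. The calculation finds C9-C5 with a bond order of 0.25 at the transition state, and C9-C5 has covered 81% of the way to its product bond order. Around the rest of the five-membered array we have C9-C2 with a bond order of 1.51, C2-N7 with a bond order of 1.25 and N7-N1 with a bond order of 1.41. The bond next to the amino carbon comes out as C5-N1 with a bond order of 1.76. On the sequence, along the path the bonds change in one stage.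

Where does the charge go? For the carbon that keeps the amino group the calculation gives 0.23 e on C5 at the reactant end of the path and 0.08 e on C5 at the transition state. For the methylene carbon it gives -0.32 e on C9 at the reactant end of the path and -0.41 e on C9 at the transition state.

Now the energies, and the convention for them: what follows is electronic energy at ωB97M-V/def2-TZVP on geometries from B3LYP-D3(BJ)/def2-SVP in the gas phase wherever nothing else is named, with each barrier counted from the minimum at the reactant end of the path. For the open chain the calculation gives a reaction energy of 57.7 kcal/mol in electronic energy between the minima at the two ends of the path at ωB97M-V/def2-TZVP//B3LYP-D3(BJ)/def2-SVP in the gas phase. Across the methods, the same saddle point gives a barrier in electronic energy above the minimum at the reactant end of the path in the gas phase of 50.8 kcal/mol at B3LYP-D3(BJ)/def2-SVP, 58.3 kcal/mol at M06-2X/def2-TZVP and 59.2 kcal/mol at ωB97M-V/def2-TZVP.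

So we go through the guesses one at a time. On the position of the saddle point along the path: the blind forecast that the transition state would be late holds: the saddle point is late. On the breaking bond: the blind forecast of 2.20 Å for C9-C5 at the transition state came out 0.28 Å too short. On the height of the climb: the blind forecast of 49.0 kcal/mol for the barrier in electronic energy above the minimum at the reactant end of the path at ωB97M-V/def2-TZVP//B3LYP-D3(BJ)/def2-SVP in the gas phase came out 10.2 kcal/mol too low.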